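Could you walk me through what happens to this molecule, bond by bond, and how high the barrier is?

Gladly. Let us start with the drawing: `C[C:4]1=[C:8](O)[C:2](=O)[C:6](C)(C)C1>>C[C:4]1([C:8](O)=[C:2]=O)C[C:6]1(C)C`. On the left, C4 carries a methyl group and C8 a hydroxyl group, and these two carbons share the double bond of the ring. Next to C8 stands C2, the carbonyl carbon, and next to C2 stands C6, which carries two methyl groups. A methylene group joins C6 back to C4, and that closes a five-membered ring.

On the right, C4 and C6 are bonded directly, and with the methylene carbon they make a three-membered ring. C4 keeps its methyl group, C6 keeps both of its methyl groups, and C4 now also carries a chain: C8 with its hydroxyl group, then C2, then the oxygen on C2.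

Compare the two sides atom by atom. C6-C4 forms and C6-C2 breaks. C2-C8 rises to a double bond, and C8-C4 drops to a single bond. The reacting atoms C2, C4, C6 and C8 form a ring of four atoms at the transition state.

Two conventions for the numbers ahead. The level is B3LYP-D3(BJ)/def2-SVP in the gas phase and the energies are given in electronic energy, unless something else is named; a barrier is counted from the minimum at the reactant end of the path. Bond orders are Wiberg bond orders in the IAO basis.

Now we walk along the path, and the atom to keep in view is C6, with its two bonds C6-C4 and C6-C2. At 2% of the stretch of the path in which the bonds change the electronic energy at B3LYP-D3(BJ)/def2-SVP in the gas phase is 44.4 kcal/mol above the minimum at the reactant end of the path, with C6-C4 at 2.28 Å (bond order 0.02), C6-C2 at 1.72 Å (0.84).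

Next comes the saddle point between the two ends. Where does the transition state lie? The transition state comes at 56% of the stretch of the path in which the bonds change, and judged by how far the bond changes have come, the transition state is late.

How high is it? The calculation gives a barrier in electronic energy above the minimum at the reactant end of the path at B3LYP-D3(BJ)/def2-SVP in the gas phase that comes to 89.7 kcal/mol. Beside it stands a barrier in electronic energy above the minimum at the reactant end of the path at ωB97M-V/def2-TZVP//B3LYP-D3(BJ)/def2-SVP in the gas phase that comes to 94.1 kcal/mol.

Do the bonds change together or one after the other? Along the path the bonds change in one stage. C6-C4 reaches half of its change at 55% of the stretch of the path in which the bonds change, and C6-C2 reaches half of its change at 38% of that stretch.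

Return to C6, with C6-C4 and C6-C2 in view once more. At 99% of the stretch of the path in which the bonds change the electronic energy at B3LYP-D3(BJ)/def2-SVP in the gas phase is 74.0 kcal/mol above the minimum at the reactant end of the path, with C6-C4 at 1.64 Å (bond order 0.84), C6-C2 at 2.64 Å (0.03).

At 99% of that stretch the path is not yet at its end: the energy there lies 19.9 kcal/mol above the minimum at the product end of the path. The calculation finds a reaction energy of 54.1 kcal/mol in electronic energy between the minima at the two ends of the path at B3LYP-D3(BJ)/def2-SVP in the gas phase.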